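What has to be known first is which bonds go. The starting molecule is `COC[C:3]1=[CH:1][C@H:9]2[CH:8]=[CH:7][C@@H:5]1O2`, and its atoms must be read with care. C9 and C5 are the bridgeheads, joined through the ring oxygen. One carbon bridge between them runs through C1 and C3, the other through C7 and C8. C1-C3 and C7-C8 are drawn as double bonds, and the methoxymethyl group stands on C3. No new bond between separate atoms forms on either path: each path breaks two bonds and reorganises the rest, and the oxygen stays in its ring.

The molecule can fall apart in two ways. On path 1, C9-C8 breaks and C5-C7 breaks. Written out, that is `COC[C:3]1=[CH:1][C@@H:9]2O[C@H:5]1[CH:7]=[CH:8]2>>COC[c:3]1[cH:1][cH:9]o[cH:5]1.[CH:8]#[CH:7]`. C9-C1 and C3-C5 rise to double bonds, C1-C3 drops to a single bond, and C7-C8 rises to a triple bond. The pieces that part are `COCc1ccoc1`, which keeps the methoxymethyl group, and `C#C`.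

On path 2, C9-C1 breaks and C5-C3 breaks instead. Written out, that is `COC[C:3]1=[CH:1][C@H:9]2O[C@@H:5]1[CH:7]=[CH:8]2>>COC[C:3]#[CH:1].o1[cH:9][cH:8][cH:7][cH:5]1`. The reactant is drawn here as the mirror image of the one on path 1, but either enantiomer can take either path. C9-C8 and C7-C5 rise to double bonds, C8-C7 drops to a single bond, and C3-C1 rises to a triple bond. Now the methoxymethyl group leaves with the two-carbon fragment as `C#CCOC`, and the ring that stays behind is `c1ccoc1`.

A careful reader wants several things settled here. How high is each transition state? Can the two heights be told apart at all? What do the transition states look like, and what do the departing carbons carry?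

For the heights, barriers are counted from the reactant at its lowest located minimum; unless something else is named they are given in electronic energy, in the gas phase, at ωB97M-V/def2-TZVP//B3LYP-D3(BJ)/def2-SVP. How high, then, do the two paths go? In the calculation, the barrier in electronic energy above the reactant at its lowest located minimum at ωB97M-V/def2-TZVP//B3LYP-D3(BJ)/def2-SVP in the gas phase on path 2, 41.4 kcal/mol, and that on path 1, 41.9 kcal/mol, are about the same. Is that gap one to lean on? The barrier in electronic energy above the reactant at its lowest located minimum at ωB97M-V/def2-TZVP//B3LYP-D3(BJ)/def2-SVP in the gas phase of path 1 and that of path 2 lie 0.5 kcal/mol apart, which counts as about the same. Which path does that leave? Path 2 and path 1 lie too close to name a winner.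

Now the structures themselves. For all that concerns bonds and charges, charges are IAO charges and bond orders are Wiberg bond orders in the IAO basis, at B3LYP-D3(BJ)/def2-SVP. Set side by side, the two paths are about the same in the mean share of their change in bond order that the two breaking bonds have made, the charge on C9, the charge on C5 and the synchronicity, all at the transition state. Where does each transition state stand on its way from the reactant to the products? The transition state is central in both paths. Does one of the two breaking bonds of path 1 run ahead of the other? C9-C8 and C5-C7 are about equally far along at the transition state of path 1.

The real difference between the paths lies in the atoms that depart. C7 and C8 each bear one hydrogen. C3 carries the methoxymethyl group, and C1 bears one hydrogen. What charge do these carbons hold on the way out? The calculation has -0.22 e on C7 at the transition state of path 1 and -0.22 e on C8. Beside these stand -0.07 e on C3 at the transition state of path 2 and -0.24 e on C1.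

What of the separated products? For them, the calculation finds that the reaction energy in electronic energy between the separate, relaxed molecules of the two sides at ωB97M-V/def2-TZVP//B3LYP-D3(BJ)/def2-SVP in the gas phase on path 2, 15.5 kcal/mol, and that on path 1, 16.2 kcal/mol, are about the same. And the barriers at the level of the geometries themselves? There the computed result is that the barrier in electronic energy above the reactant at its lowest located minimum at B3LYP-D3(BJ)/def2-SVP in the gas phase on path 2, 36.3 kcal/mol, and that on path 1, 37.1 kcal/mol, are about the same.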